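What happens to the bonds when this aldehyde comes apart into two smaller molecules, and how high is the barrier?

Start with the groups drawn on and next to the reacting atoms, in the labelled reaction `C=[CH:5][C:8](C)(C)[C:1](=C)[CH:3]=O>>C=[C:1]=[C:8](C)C.C=[CH:5][CH:3]=O`.

Its class: steps of two public data sets, computed anew, in which bonds between the same elements form, break and change their order in the same pattern.

The reactant holds no ring, and every atom in it is neutral as drawn. C8 is a quaternary carbon: it bears two methyl groups, a vinyl group attached through C5, and C1. C1 carries a terminal methylene group by a double bond, and it also bears the formyl group, whose carbon is C3. C5 bears one hydrogen and the methylene end of the vinyl group. C3 bears one hydrogen and the doubly bonded oxygen. So the formyl group hangs on one end of the C8-C1 bond and the vinyl group on the other.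

Now the changes. C8-C5 breaks, so the vinyl group leaves the quaternary carbon. C1-C3 breaks, so the formyl group leaves C1. A new bond, C3-C5, forms between these two groups, and C8-C1 rises to a double bond. No hydrogen changes its place in this step. At the saddle point the reacting atoms C1, C3, C5 and C8 form a ring of four atoms.

Two molecules result. One is propenal, `C=[CH:5][CH:3]=O`, in which the new C3-C5 bond joins the vinyl group to the formyl group. The other is the allene `C=[C:1]=[C:8](C)C`: C1 now bears two double bonds, one to its methylene carbon and one to C8, and C8 bears the two methyl groups.

Electronic energies in the gas phase, barriers from the minimum at the reactant end of the path; both levels on geometries from B3LYP-D3(BJ)/def2-SVP. This step's barrier reads 79.0 kcal/mol at B3LYP/def2-SVP and 78.9 kcal/mol at B3LYP-D3(BJ)/def2-SVP, a move by -0.1 kcal/mol. For that change the class's median is -0.5 kcal/mol over 413 steps computed alike; eight of ten lie between -1.3 kcal/mol and +0.1 kcal/mol; this step lies inside that span. Between B3LYP/def2-SVP and B3LYP-D3(BJ)/def2-SVP the class's median move is small, -0.5 kcal/mol: on a next step of this class computed alike it is the allowance that counts: 0.8 kcal/mol around the barrier at B3LYP/def2-SVP with the median added, as in eight of ten or more of these steps. This step's own sum, 78.5 kcal/mol, misses its barrier at B3LYP-D3(BJ)/def2-SVP by 0.4 kcal/mol: within the allowance; taken as it is, the barrier at B3LYP/def2-SVP misses that at B3LYP-D3(BJ)/def2-SVP by 0.1 kcal/mol; this step is one of the 413 steps counted.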